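Which bonds change when this nitrile oxide meets this imine, and what does the calculation give for the barrier of the step?

Begin with the groups on the reacting atoms in `FC(F)(F)[C:7]#[N+:5][O-:3].C/[CH:9]=[N:6]/c1ccccc1>>C[C@@H:9]1[O:3][N:5]=[C:7](C(F)(F)F)[N:6]1c1ccccc1`: C7 bears a trifluoromethyl group, C9 bears a methyl group and one hydrogen, and N6 bears a phenyl group.

The step drawn here, read from left to right, is a 1,3-dipolar cycloaddition of a nitrile oxide to an imine.

In the nitrile oxide, `[O-:3][N+:5]#[C:7]C(F)(F)F`, O3 is the end atom and carries a formal negative charge. It stands on N5, which carries a formal positive charge and has a triple bond to C7. In the imine, `C/[CH:9]=[N:6]/c1ccccc1`, N6 and C9 share a double bond.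

Two bonds form. C7-N6 joins the nitrile carbon to the imine nitrogen, and O3-C9 joins the oxide oxygen to the imine carbon. C7-N5 drops to a double bond, N6-C9 drops to a single bond, and the formal charges on O3 and N5 are gone in the product.

That product, `C[C@@H:9]1[O:3][N:5]=[C:7](C(F)(F)F)[N:6]1c1ccccc1`, has a five-membered ring that runs from O3 through N5, C7 and N6 to C9. N6 has three single bonds, to C7, to C9 and to the phenyl group. C9 has four different partners: O3, N6, the methyl group and hydrogen. It is a stereocentre, drawn in one configuration.

A solvent model enters by single points alone, on the geometries optimised in the gas phase; the barriers told here are electronic energies, all at B3LYP-D3(BJ)/def2-SVP; every barrier is taken from the separated molecules.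

This step's barrier stands at 2.0 kcal/mol in the gas phase and at 2.5 kcal/mol in a conductor-like polarizable continuum model of toluene; that makes a shift of +0.5 kcal/mol.

Among the steps counted for the class, 73 in all, eight of ten shifts lie from +0.4 kcal/mol to +1.7 kcal/mol, around a median of +1.1 kcal/mol; this step is one of the counted; it lies within that span.

Should a further step of the class come up, to get the barrier in the conductor-like model of toluene, add 1.1 kcal/mol to the one in the gas phase, the margin being 0.7 kcal/mol (so far does the span reach from its median); no error of a continuum model is in that margin, only the spread of the shift; with 0.7 kcal/mol of margin on 1.1 kcal/mol, eight cases of ten share the sign of the shift, while its size runs from +0.4 kcal/mol to +1.7 kcal/mol.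

For the step at hand, 2.0 kcal/mol plus 1.1 kcal/mol gives 3.1 kcal/mol; the barrier computed in the conductor-like model of toluene is 2.5 kcal/mol, and that leaves 0.6 kcal/mol, inside the margin; the barrier in the gas phase, left as it is, lies 0.5 kcal/mol from the value computed in the conductor-like model of toluene: nearer than the rule's estimate.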